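The forecaster saw the structures, the bonds that change, the level, the medium and the question, and it saw no number of the calculation. The step as drawn is `COc1cccc([C:6](=O)[C@@:1]2(C)[CH:2]=[CH:5][CH:7]=[CH:4]2)c1>>COc1cccc([C:6](=O)[C@@H:2]2[C:1](C)=[CH:4][CH:7]=[CH:5]2)c1`. As drawn, from left to right, this step is a [1,5]-sigmatropic shift of an acyl group around a cyclopentadiene ring.

The reactant holds a five-membered carbon ring. C1 is its saturated carbon, and it carries a methyl group and the acyl carbon C6. C6 in turn bears the carbonyl oxygen and a methoxyphenyl ring. Going round the ring from C1, the atoms are C2, C5, C7 and C4, with double bonds drawn between C2 and C5 and between C7 and C4. In the product C2 is the saturated ring carbon, keeps its hydrogen and bears the acyl group, while the methyl group stays on C1. The drawing therefore asks for two changes at C6: C6-C2 forms and C6-C1 breaks. In the same step C1-C4 and C5-C7 rise to double bonds, and C2-C5 and C7-C4 drop to single bonds.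

The forecaster expected C6 to bridge C1 and C2 at the transition state. It reasoned that the carbonyl pi system could accept electron density from the ring during the loosening of C6-C1. The forecaster assumed that the methoxyphenyl group would keep the carbonyl a good acceptor. Such assistance should make the walk of an acyl group easier than that of a methyl or alkyl group. The forecaster reasoned that a methyl group on a diene carbon should make the product somewhat more stable than the reactant. The breaking bond C6-C1 should then be a touch shorter than the forming bond C6-C2. Both partial bonds should be long, with C6 roughly midway between C1 and C2. The forecaster concluded that the transition state should be central.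

The calculation takes these questions in turn, beginning with the energy. Its energies need a common footing: barriers are counted from the reactant at its lowest located minimum; unless something else is named they are given in electronic energy, in the gas phase, at ωB97M-V/def2-TZVP//B3LYP-D3(BJ)/def2-SVP. Between the two ends of the step lies a reaction energy in electronic energy between the separate, relaxed molecules of the two sides at ωB97M-V/def2-TZVP//B3LYP-D3(BJ)/def2-SVP in the gas phase that comes to -4.0 kcal/mol. Two continuum media come next. Going from the gas phase to the SMD (solvation model based on density) continuum model of acetonitrile at B3LYP-D3(BJ)/def2-SVP, in electronic energy, lowers the barrier, counted from the reactant at its lowest located minimum, by 1.8 kcal/mol. Going from the gas phase to the SMD (solvation model based on density) continuum model of toluene at B3LYP-D3(BJ)/def2-SVP, in electronic energy, moves the barrier, counted from the reactant at its lowest located minimum, by 0.7 kcal/mol, which counts as about the same. The height of the saddle point can also be compared across five combinations of functional and basis set. On the geometries optimised at B3LYP-D3(BJ)/def2-SVP, the saddle point's and those of the minima on both sides, the barrier in electronic energy above the reactant at its lowest located minimum in the gas phase comes to 26.7 kcal/mol at B3LYP-D3(BJ)/def2-SVP, 27.1 kcal/mol at B3LYP-D3(BJ)/6-31G(d), 25.7 kcal/mol at PBE0-D3(BJ)/def2-TZVP, 29.2 kcal/mol at ωB97X-D/6-311+G(d,p) and 29.6 kcal/mol at ωB97M-V/def2-TZVP. The blind forecast of 18.0 kcal/mol for the barrier in electronic energy above the reactant at its lowest located minimum at ωB97M-V/def2-TZVP//B3LYP-D3(BJ)/def2-SVP in the gas phase was 11.6 kcal/mol too low.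

The geometry comes next, and the bond that is lost opens the account. The optimised structures have C6-C1 at 1.55 Å at the reactant end of the path and C6-C1 at 1.97 Å at the transition state. For that distance, the forecast of 2.15 Å for C6-C1 was 0.18 Å too long. On the other side of the migrating carbon, the path ends with C6-C2 at 1.53 Å at the product end of the path, and the saddle point has C6-C2 at 2.00 Å at the transition state. The forecast of 2.22 Å for C6-C2 was 0.22 Å too long.

Distances alone leave open how much bonding each contact retains. To put that in figures, bond orders are Wiberg bond orders in the IAO basis and charges are IAO charges, at B3LYP-D3(BJ)/def2-SVP. The two partial bonds carry a bond order of 0.37 for C6-C2 at the transition state and a bond order of 0.40 for C6-C1. On the ring, the saddle point has a bond order of 1.31 for C1-C4 and a bond order of 1.40 for C5-C7. Beside them stand a bond order of 1.39 for C2-C5 and a bond order of 1.46 for C7-C4. Progress along each reacting bond can be stated as well: C6-C2 has covered 39% of the way to its product bond order, and C6-C1 has covered 58% of the way to its product bond order. C6-C1 is further along than C6-C2 at the transition state. On average the two forming and breaking bonds stand at 48% of their change in bond order at the transition state, with a synchronicity of 0.80 at the transition state. The path has a single stage. On the position of the saddle point along that path, the blind forecast that the transition state would be central holds: this is a central transition state.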